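`[CH:5]#[N+:1][NH-:7].C[Si](C)(C)OC[C:2]#[CH:4]`

Five atoms make up the ring in which the bonds change: C5, N1 and N7 from one partner, C4 and C2 from the other. The reaction as drawn is `[CH:5]#[N+:1][NH-:7].C[Si](C)(C)OC[C:2]#[CH:4]>>C[Si](C)(C)OC[c:2]1[nH:7][n:1][cH:5][cH:4]1`. As drawn, from left to right, this step is a 1,3-dipolar cycloaddition of a nitrile imine to an alkyne.

The three-atom partner is `[CH:5]#[N+:1][NH-:7]`. Its C5 is a carbon with one hydrogen, tied to N1 by a triple bond. N1 carries the positive charge and is joined to N7, which carries the negative charge and one hydrogen. The other partner is `C[Si](C)(C)OC[C:2]#[CH:4]`. Its triple bond runs between C4, the end carbon with its hydrogen, and C2, which bears the methylene group with the oxygen and the trimethylsilyl group on it. In the product, `C[Si](C)(C)OC[c:2]1[nH:7][n:1][cH:5][cH:4]1`, these five atoms stand in a ring, with the side chain on C2 next to N7 and the hydrogen still on N7. Two bonds form. C5-C4 joins the end carbon of the alkyne to the lone carbon of the three-atom partner, and N7-C2 joins the nitrogen to the alkyne carbon that bears the side chain. Nothing leaves either partner: every atom of both is found in the product. C5-N1, N1-N7 and C4-C2 stand in the product ring as drawn.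

Reading this as someone who plans syntheses, I want the height of the climb and the place of the top on the path. A word on the numbers: unless something else is named, an energy here is an electronic energy at B3LYP-D3(BJ)/def2-SVP in the gas phase and a barrier is counted from the complex of the two partners, and the bond orders are of Wiberg's kind, in the IAO basis and the charges are IAO charges.

The atoms to watch are the two pairs that must join, C5 with C4 and N7 with C2: at 2% of the stretch of the path in which the bonds change, the electronic energy at B3LYP-D3(BJ)/def2-SVP in the gas phase is 9.1 kcal/mol above the complex of the two partners, with C5-C4 at 2.62 Å (bond order 0.08), N7-C2 at 2.57 Å (0.07).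

How high is the top of the climb? The calculation gives a barrier of 12.2 kcal/mol at B3LYP-D3(BJ)/def2-SVP in the gas phase, in electronic energy, above the complex of the two partners, and beside it a barrier of 12.1 kcal/mol at ωB97M-V/def2-TZVP//B3LYP-D3(BJ)/def2-SVP in the gas phase, in electronic energy, above the complex of the two partners.

Where on the path does that top lie? The transition state comes at 22% of the stretch of the path in which the bonds change.

How far have the two forming bonds come at that point? At the transition state the two forming bonds stand, on average, at 16% of their change in bond order; under 40% counts as early and over 60% as late, so it is early; the per cent of the stretch measures something else, the place on the way.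

The path has a single stage.

Now look again at the pairs C5 with C4 and N7 with C2: at 99% of the stretch of the path in which the bonds change, the electronic energy at B3LYP-D3(BJ)/def2-SVP in the gas phase is 95.2 kcal/mol below the complex of the two partners, with C5-C4 at 1.46 Å (bond order 1.26), N7-C2 at 1.45 Å (1.17).

The point at 99% of that stretch is not the path's end: its energy stands 9.0 kcal/mol above the minimum at the product end of the path. The step as a whole comes with a -104.2 kcal/mol reaction energy at B3LYP-D3(BJ)/def2-SVP in the gas phase, in electronic energy, between the minima at the two ends of the path.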